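Student: What exactly changes between the two sides of `C/[N:6]=[CH:9]/[CH-:3][N+:7]#[C:8]c1ccccc1F>>C[n:6]1[cH:9][cH:3][n:7][c:8]1-c1ccccc1F`, and at which atoms?

Tutor: Take the two reacting atoms in turn. N6 carries a methyl group and a double bond to C9, which bears one hydrogen. C8 stands at the other end of the chain and carries a phenyl ring with a fluorine on the ring carbon next to the point of attachment.

As drawn, from left to right, this step is a ring closure of a C-imidoyl nitrile ylide to an imidazole.

On the left the molecule is an open chain of five atoms, running N6, C9, C3, N7, C8. C3 bears one hydrogen and the formal negative charge, N7 bears the formal positive charge, and N7 is triple-bonded to C8. On the right the molecule is neutral and carries no formal charges. The one new bond is C8-N6, and it closes a five-membered ring. No drawn bond breaks. C3-C9 rises to a double bond and C9-N6 drops to a single bond. C8-N7, a triple bond on the left, is a double bond on the right. In the product C8 lies between N6 and N7.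

Both levels are run on one set of geometries, from B3LYP-D3(BJ)/def2-SVP; the energies are electronic, in the gas phase; each reaction energy is taken between the reactant and the product, each at its lowest located minimum.

This step's reaction energy is -59.2 kcal/mol at B3LYP-D3(BJ)/def2-SVP and -66.4 kcal/mol at ωB97M-V/def2-TZVP: a shift of -7.2 kcal/mol.

In this class, with 77 steps counted, the shift has its median at -7.2 kcal/mol; -8.3 kcal/mol to -6.1 kcal/mol holds eight of ten; this step, one of those counted, lies inside that span.

Given a further step of the class, its reaction energy at B3LYP-D3(BJ)/def2-SVP less 7.2 kcal/mol stands for the one at ωB97M-V/def2-TZVP; 1.1 kcal/mol is the margin (how far that span reaches from its median); the margin tells how well the one level can stand in for the other in this class, not how accurate either is.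

Worked on this step, -59.2 kcal/mol less 7.2 kcal/mol makes -66.4 kcal/mol: the value at ωB97M-V/def2-TZVP, to the tenth; if the 7.2 kcal/mol is left out, the gap comes to 7.2 kcal/mol.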